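Let us look first at what sits around the reacting atoms. On the left of the board we have `C/[CH:5]=[S+:1]/[O-:7]`: C5 carries a methyl group and one hydrogen and is double-bonded to S1, S1 bears the formal plus charge, and O7 on S1 bears the formal minus. Its partner is `FC(F)[C:8]1=[CH:6]CCCC1`, a six-membered carbocycle with a ring double bond between C6 and C8. C8 carries the difluoromethyl group, and C6 carries one hydrogen. On the right we draw `C[C@@H:5]1[S:1][O:7][C@@:8]2(C(F)F)CCCC[C@@H:6]12`.

Reading across, we see that two bonds form, C5-C6 and O7-C8. C5-S1 drops to a single bond, and C6-C8 drops to a single bond. The new ring holds five atoms, S1, O7, C8, C6 and C5, and it shares C6 and C8 with the six-membered ring. C8 ends up with four non-hydrogen neighbours. The step drawn here, read from left to right, is a 1,3-dipolar cycloaddition of a sulfine (a thiocarbonyl oxide) to an alkene.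

How high should the climb be? The forecaster reasoned that a sulfine would be a fairly stable dipole. It reasoned that the barrier should lie above that of very reactive dipoles. It expected the transition state to pay for the quaternary centre forming at C8.

And how far down should the step lead? The forecaster reasoned that swapping the carbon-carbon and carbon-sulfur pi bonds for two new single bonds would be clearly exothermic. It expected the weak sulfur-oxygen single bond in the fused ring to temper that gain. It thought the dipole's lost stabilisation would trim the gain as well.

With that on the board, we turn to the calculation. Before we write any energy down, we fix our terms: the level is ωB97M-V/def2-TZVP//B3LYP-D3(BJ)/def2-SVP in the gas phase and the energies are given in electronic energy, unless something else is named; a barrier is counted from the separated molecules. For the saddle point the calculation gives a 19.2 kcal/mol barrier in electronic energy above the separated molecules at ωB97M-V/def2-TZVP//B3LYP-D3(BJ)/def2-SVP in the gas phase. The blind forecast of 18.0 kcal/mol for the barrier in electronic energy above the separated molecules at ωB97M-V/def2-TZVP//B3LYP-D3(BJ)/def2-SVP in the gas phase lies 1.2 kcal/mol under the calculated value and counts as a hit.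

Beside that figure we write a 24.2 kcal/mol barrier in electronic energy above the complex of the two partners at ωB97M-V/def2-TZVP//B3LYP-D3(BJ)/def2-SVP in the gas phase. We can also ask how far apart the two zeros stand. Counted from the complex of the two partners the barrier in electronic energy at B3LYP-D3(BJ)/def2-SVP in the gas phase is 8.9 kcal/mol higher than counted from the separated molecules. Keep basis-set superposition in mind: with a double-zeta basis, partners that sit close use each other's basis functions, so the complex and the saddle point both come out a few kcal/mol too low relative to the separated molecules.

Now we hold the geometries fixed and vary only the energy evaluation. On the geometries optimised at B3LYP-D3(BJ)/def2-SVP, the saddle point's and those of the minima on both sides, the barrier in electronic energy above the separated molecules in the gas phase comes to 7.1 kcal/mol at B3LYP-D3(BJ)/def2-SVP, 7.4 kcal/mol at B3LYP-D3(BJ)/6-31G(d), 7.0 kcal/mol at PBE0-D3(BJ)/def2-SVP, 16.4 kcal/mol at PBE0-D3(BJ)/def2-TZVP and 19.2 kcal/mol at ωB97M-V/def2-TZVP. We can read these entries as shifts, one at a time. Set against B3LYP-D3(BJ)/def2-SVP, B3LYP-D3(BJ)/6-31G(d)//B3LYP-D3(BJ)/def2-SVP moves the barrier, counted from the separated molecules, by 0.3 kcal/mol, which counts as about the same, both in electronic energy in the gas phase. Then, set against B3LYP-D3(BJ)/def2-SVP, PBE0-D3(BJ)/def2-SVP//B3LYP-D3(BJ)/def2-SVP moves the barrier, counted from the separated molecules, by 0.0 kcal/mol, which counts as about the same, both in electronic energy in the gas phase. Finally, set against B3LYP-D3(BJ)/def2-SVP, PBE0-D3(BJ)/def2-TZVP//B3LYP-D3(BJ)/def2-SVP raises the barrier, counted from the separated molecules, by 9.4 kcal/mol, both in electronic energy in the gas phase.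

Where does the step lead? The path closes with a reaction energy of -29.6 kcal/mol in electronic energy between the minima at the two ends of the path at ωB97M-V/def2-TZVP//B3LYP-D3(BJ)/def2-SVP in the gas phase. The geometry's own treatment has a reaction energy of -35.9 kcal/mol in electronic energy between the minima at the two ends of the path at B3LYP-D3(BJ)/def2-SVP in the gas phase. The two sides also show a reaction energy of -34.6 kcal/mol in electronic energy between the separate, relaxed molecules of the two sides at ωB97M-V/def2-TZVP//B3LYP-D3(BJ)/def2-SVP in the gas phase. On the energy of the whole step, the blind forecast of -26.0 kcal/mol for the reaction energy in electronic energy between the separate, relaxed molecules of the two sides at ωB97M-V/def2-TZVP//B3LYP-D3(BJ)/def2-SVP in the gas phase lies 8.6 kcal/mol over the calculated value.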